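`NC([CH:6]=[O:1])[CH:4](O)[OH:8]`

The reacting atoms of this case close a ring of six: C6, O1, H8, O8, C4 and H4. In the reactant `NC([CH:6]=[O:1])[CH:4](O)[OH:8]` the aldehyde carbon C6 carries the carbonyl oxygen O1, while C4 holds a hydrogen, H4, and two hydroxyl groups, one of them made up of O8 and H8. The product `NC([CH2:6][OH:1])[C:4](O)=[O:8]` is the hydroxymethyl carboxylic acid. Reading the two drawings against each other gives the list of changes. C4-H4 breaks and C6-H4 forms, so H4 passes from one carbon to the other. O8-H8 breaks and O1-H8 forms, so H8 passes from one oxygen to the other. C4-O8 rises to a double bond, and C6-O1 drops to a single bond.

The drawings leave three matters open. Do the two hydrogen transfers run in one stage, and in which sequence? Where along the path does the transition state lie? How high is the barrier?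

Two conventions are needed for what comes next: energies are given in electronic energy at B3LYP-D3(BJ)/def2-SVP in the gas phase, unless something else is named, and a barrier is counted from the minimum at the reactant end of the path; and bond orders are Wiberg bond orders in the IAO basis.

The path is taken from the reactant end. The place to look on the way up is the pair of bonds that hold H4, set beside the pair that hold H8. In the calculation, 28% into the stretch of the path in which the bonds change, the electronic energy at B3LYP-D3(BJ)/def2-SVP in the gas phase stands at 35.2 kcal/mol above the minimum at the reactant end of the path; C6-H4 is 1.71 Å long (bond order 0.17), O1-H8 is 1.59 Å long (0.15), C4-H4 is 1.31 Å long (0.68), O8-H8 is 1.00 Å long (0.71).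

How are the four changes distributed over the path? For the overall shape, along the path the bonds change in one stage. As for the sequence of the two transfers, along the path O8-H8 lags behind C4-H4, and along the path O1-H8 lags behind C6-H4. The halfway marks of the two bonds to oxygen locate this: O8-H8 is half changed at 62% of the stretch of the path in which the bonds change, and O1-H8 is half changed at 62% of that stretch. On the relative sequence of the two bonds to H4, and of the two bonds to H8, nothing further is shown.

Where does the saddle point stand? According to the computed path, the transition state comes at 45% of that stretch, and judged by how far the bond changes have come, the transition state is early.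

Beyond the top, the atom to watch is H8 between its two oxygens, with H4 as the reference. On the product side, 77% into the stretch of the path in which the bonds change, the electronic energy at B3LYP-D3(BJ)/def2-SVP in the gas phase stands at 9.7 kcal/mol above the minimum at the reactant end of the path; C6-H4 is 1.16 Å long (bond order 0.87), O1-H8 is 1.06 Å long (0.66), C4-H4 is 1.94 Å long (0.04), O8-H8 is 1.44 Å long (0.21).

There remains the height of the climb. The path's own level gives a barrier of 44.0 kcal/mol in electronic energy above the minimum at the reactant end of the path at B3LYP-D3(BJ)/def2-SVP in the gas phase. A single-point treatment on the same geometries yields a barrier of 48.5 kcal/mol in electronic energy above the minimum at the reactant end of the path at ωB97M-V/def2-TZVP//B3LYP-D3(BJ)/def2-SVP in the gas phase.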